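Three bonds have to be made or broken in `C[CH2:7][O:5][C:1](=O)CO>>C[CH:7]=[O:5].O=[CH:1]CO`: C1-H7, C7-H7 and O5-C1. The steps classed with this one are steps that start from one molecule, taken from two public data sets and computed anew; they share one pattern of bonds with it: a carbon-hydrogen bond forms, a carbon-hydrogen bond breaks, a carbon-oxygen bond breaks and a carbon-oxygen single bond becomes a double bond. In the steps of one class the same bonds change and the same ones share an atom; the members have at most 9 non-hydrogen atoms. The reactant, `C[CH2:7][O:5][C:1](=O)CO`, is the ethyl ester of hydroxyacetic acid, a neutral molecule drawn with no formal charges. Its seven non-hydrogen atoms are the two carbons of the ethyl group, the ester oxygen O5, the carbonyl carbon C1 with its carbonyl oxygen, and a hydroxymethyl group. O5 joins C7 of the ethyl group to C1. C7 is a methylene carbon: besides O5 and H7 it carries a methyl group and one further hydrogen. C1 carries the carbonyl oxygen, O5 and the hydroxymethyl group. Along the drawn bonds, the path from H7 to C1 runs over three bonds, through C7 and O5. At the saddle point C1, O5, C7 and H7 form a ring of four atoms. C7-H7 breaks and O5-C1 breaks, and one molecule gives two. H7 is taken up by C1 in the new bond C1-H7, and C1 is now the aldehyde carbon of glycolaldehyde, `O=CCO`. C7-O5 rises to a double bond, and C7 is now the aldehyde carbon of acetaldehyde, `CC=O`. Counted from the minimum at the reactant end of the path: electronic energies, gas phase, geometries from B3LYP-D3(BJ)/def2-SVP throughout. The barrier of this step: 79.3 kcal/mol at M06-2X/def2-TZVP; 77.5 kcal/mol at ωB97M-V/def2-TZVP; the move, -1.8 kcal/mol. Among the 64 steps of its class computed alike the median move is -2.3 kcal/mol; between -2.9 kcal/mol and -1.5 kcal/mol lie eight of ten: this step lies inside that span. What carries over to a next step computed alike is the barrier at M06-2X/def2-TZVP plus the class's median, with an allowance of 0.8 kcal/mol, as an estimate of the barrier at ωB97M-V/def2-TZVP: the sum lay that near in eight of ten or more of the steps counted. With nothing added this step's barriers at M06-2X/def2-TZVP and at ωB97M-V/def2-TZVP lie 1.8 kcal/mol apart; with the median added the sum reads 77.0 kcal/mol and misses by 0.5 kcal/mol: within the allowance. This step is one of the 64 steps counted.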